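In `C[CH:6]([CH3:2])[C:5](N)(N)[O:3]N>>C[C@@H:6]([O:3]N)[C:5](N)(N)[CH3:2]` the reacting atoms are two neighbouring carbons, C5 and C6, with the oxygen O3 on one and the methyl carbon C2 on the other. C5 carries two amino groups and O3, and O3 in turn carries an amino group; C6 carries one hydrogen and two methyl groups, one of them labelled C2. A class here gathers steps in which the same bonds change; in this step a carbon-carbon bond forms, a carbon-oxygen bond forms, a carbon-carbon bond breaks and a carbon-oxygen bond breaks; its fellow members are steps that start from one molecule, from two public data sets, recomputed here. The sorting looks at the changing bonds and at which of them share an atom, at nothing beyond in the molecule; the members hold up to 10 non-hydrogen atoms.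

The reactant is a small open-chain molecule with no ring, no double bond and no formal charge. C5 has no hydrogen on it: three of its four bonds go to heteroatoms, two nitrogens and O3, and the fourth goes to C6. O3 stands between C5 and a nitrogen, joined to each by a single bond. As drawn, C2 and the unlabelled methyl group on C6 differ by the label alone. Two bonds break, C6-C2 and C5-O3, and two form, C5-C2 and C6-O3, all in the same step. At the saddle point the reacting atoms C2, C5, O3 and C6 form a ring of four atoms. What is new in the product lies on its two carbons: C5 now bears a methyl group in the place of the oxygen, and C6 bears the oxygen with its amino group beside one hydrogen and one methyl group. The four groups on C6 are all different. The product is drawn as `C[C@@H](ON)C(C)(N)N`, with one definite handedness at that carbon.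

Measured from the minimum at the reactant end of the path, the two barriers share one level, B3LYP-D3(BJ)/def2-SVP, which also gave geometries and harmonic frequencies; the gas counts as ideal, 1 atm, 298.15 K; in this class one molecule passes through the saddle point. The Gibbs free energy of activation is the electronic barrier plus the changes in zero-point energy and thermal enthalpy, plus the entropy term, which is minus the temperature times the change in entropy. This step's barrier goes from 82.4 kcal/mol in electronic energy to 78.4 kcal/mol in free energy: by -4.0 kcal/mol. A lone molecule gives up neither its translation nor much of its rotation on the way up, so the entropy term stays small: -0.4 kcal/mol. 92 steps of the class are counted: their median correction is -4.9 kcal/mol, and four of five run from -6.5 kcal/mol to -2.4 kcal/mol; this step's correction lies inside that range. With only the electronic barrier of a further step in hand: take off 4.9 kcal/mol, keep 2.5 kcal/mol as margin; at least four of five counted steps lay inside. Here: 77.5 kcal/mol with the median correction, 78.4 kcal/mol by the calculation: 0.9 kcal/mol apart, inside the margin. This step's electronic barrier is better taken from ωB97M-V/def2-TZVP, which on the same geometries gives 89.7 kcal/mol.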